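The vinyl member: `C=C[N:5]=[N+:6]=[N-:8].COC[CH:1]=[CH2:3]>>C=C[N:5]1[N:6]=[N:8][C@H:1](COC)[CH2:3]1`. The tert-butyl member: `CC(C)(C)[N:5]=[N+:6]=[N-:8].COC[CH:1]=[CH2:3]>>COC[C@H:1]1[N:8]=[N:6][N:5](C(C)(C)C)[CH2:3]1`. The two reactions shown share their class: either one, taken from left to right as drawn, is a 1,3-dipolar cycloaddition of an azide to an alkene.

Both left-hand sides hold the same alkene: C3 is a terminal methylene carbon, double-bonded to C1, and C1 carries a methoxymethyl group. Beside it stands an azide, a chain of the three nitrogen atoms N5, N6 and N8, with a formal positive charge on N6, a formal negative charge on N8, and N5 as the substituted end. Each right-hand side is a single molecule with a five-membered ring of N5, N6, N8, C1 and C3, and it carries no formal charges. The bonds that the right-hand side has and the left-hand side has not are N5-C3 and N8-C1. N5-N6 drops to a single bond, and C3-C1 drops to a single bond. The one group that is changed sits on N5. In the vinyl member it is a vinyl group, joined to N5 through a carbon that is double-bonded to a terminal methylene carbon; in the tert-butyl member it is a tert-butyl group, joined to N5 through a carbon that bears three methyl groups. On the left-hand side the group stands on the azide end N5, on the right-hand side on the ring atom N5, bonded to C3: on each side it stands directly on an atom whose bonds change. From C1 and N8, the atoms of the other new bond, it stands further off.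

Neither the kind of energy nor the level changes: each number is an electronic reaction energy at B3LYP-D3(BJ)/def2-SVP; two reaction energies within 1.0 kcal/mol of each other are too close to call; otherwise the more negative one is named as the lower; either member's reaction energy is a difference between the separate, relaxed molecules of the two sides: right-hand side less left-hand side; reactants and products keep their gas-phase structures, and the solvent model is applied to these in a single-point calculation. The vinyl member's reaction energy in the gas phase amounts to -33.1 kcal/mol, the tert-butyl member's to -28.3 kcal/mol; the vinyl member's reaction energy is the lower of the two, by 4.8 kcal/mol. In a conductor-like polarizable continuum model of toluene, -34.0 kcal/mol is computed as the reaction energy of the vinyl member, -28.7 kcal/mol as that of the tert-butyl member: a difference of 5.3 kcal/mol, and the vinyl member lies lower. The difference, the tert-butyl member's reaction energy less the vinyl member's, is itself a reaction energy: that of a formal exchange, the tert-butyl member's reaction run forwards and the vinyl member's run backwards. On going from the gas phase to the conductor-like model of toluene the reaction energy of the vinyl member shifts by -0.9 kcal/mol, the one of the tert-butyl member by -0.4 kcal/mol; the difference between the two changes by 0.5 kcal/mol, from +4.8 kcal/mol to +5.3 kcal/mol. From 758 reactions of this class 837 pairs were formed and counted: by size, reaction energies shift by 0.5 kcal/mol in the median and differences change by 0.3 kcal/mol; eight in ten differences change by no more than 0.7 kcal/mol; a lower member can be named in the gas phase in 574 pairs: in the conductor-like model of toluene the same member is lower in 541, the other in none, and the call is too close in 33; this pair is one of the pairs counted for the class. For one more pair from the class, estimate the difference in the conductor-like model of toluene by the one in the gas phase; eight times out of ten the two lie within 0.7 kcal/mol; the ranking is kept in 541 of 574 ranked pairs; for a single reaction energy the median shift is 0.5 kcal/mol: above a difference's 0.3 kcal/mol, yet under twice that; whether the continuum model is right in itself, these counts do not say. For this pair the rule is off by 0.5 kcal/mol, a miss within the 0.7 kcal/mol that covers eight pairs in ten; the vinyl member stays the lower member, in the gas phase and in the conductor-like model of toluene.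

How often such an estimate holds was counted on some computed cases of the class; for further cases it may hold less often.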